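In `C1COC([C:5]#[C:9][CH2:8][O:7][CH:3]=[CH2:6])O1` a vinyl ether and an alkyne are joined through one methylene group. The vinyl carbons C6 and C3 hang on the ether oxygen O7, O7 is bonded to the methylene carbon C8, and C8 leads into the alkyne carbons C9 and C5. C5 carries a five-membered cyclic acetal ring. These atoms can close on themselves: C6-C5 forms and O7-C8 breaks. C3-O7 and C9-C8 rise to double bonds, C5-C9 drops from a triple to a double bond, and C6-C3 drops to a single bond. The reacting atoms form a ring of six atoms at the saddle point, and the outcome is the allenyl aldehyde `C1COC([C:5]([CH2:6][CH:3]=[O:7])=[C:9]=[CH2:8])O1`.

The forecaster reasoned that the climb would be the usual cost of a six-membered array of partly made and partly broken bonds. It expected an alkyne terminus to accept the new bond somewhat less readily than an alkene would. The forecaster judged that the saturated acetal should leave the barrier near that of the parent ether. For the reaction energy, the forecaster thought the new carbonyl group would supply the driving force, but it expected the trade of a triple bond for a cumulated diene to take some of it back.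

For the energies a convention is needed: what follows is electronic energy at ωB97M-V/def2-TZVP on geometries from B3LYP-D3(BJ)/def2-SVP in the gas phase wherever nothing else is named, with each barrier counted from the minimum at the reactant end of the path. The calculation gives a 28.6 kcal/mol barrier in electronic energy above the minimum at the reactant end of the path at ωB97M-V/def2-TZVP//B3LYP-D3(BJ)/def2-SVP in the gas phase. On the height of the climb, the blind forecast of 30.0 kcal/mol for the barrier in electronic energy above the minimum at the reactant end of the path at ωB97M-V/def2-TZVP//B3LYP-D3(BJ)/def2-SVP in the gas phase lies 1.4 kcal/mol over the calculated value and counts as a hit. Between the two minima lies a reaction energy of -25.3 kcal/mol in electronic energy between the minima at the two ends of the path at ωB97M-V/def2-TZVP//B3LYP-D3(BJ)/def2-SVP in the gas phase. The blind forecast of -14.0 kcal/mol for the reaction energy in electronic energy between the minima at the two ends of the path at ωB97M-V/def2-TZVP//B3LYP-D3(BJ)/def2-SVP in the gas phase lies 11.3 kcal/mol over the calculated value.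

The same saddle point can be quoted in other kinds of energy. With vibrations included, going from electronic energy to electronic energy with zero-point energy at B3LYP-D3(BJ)/def2-SVP in the gas phase lowers the barrier, counted from the minimum at the reactant end of the path, by 1.1 kcal/mol. Next, going from electronic energy to enthalpy at B3LYP-D3(BJ)/def2-SVP in the gas phase lowers the barrier, counted from the minimum at the reactant end of the path, by 1.8 kcal/mol. With the entropy term added, going from electronic energy to free energy (harmonic, 1 atm) at B3LYP-D3(BJ)/def2-SVP in the gas phase raises the barrier, counted from the minimum at the reactant end of the path, by 1.6 kcal/mol. In the treatment of low modes after Grimme, the entropy of each vibration lies between that of a harmonic oscillator and that of a free rotor, the closer to the rotor the softer the vibration, while zero-point energy and enthalpy stay harmonic. At the one molar standard state this treatment yields a 28.9 kcal/mol barrier in free energy (low modes after Grimme, 1 M) above the minimum at the reactant end of the path at ωB97M-V/def2-TZVP//B3LYP-D3(BJ)/def2-SVP in the gas phase.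

Finally the method can be exchanged on fixed geometries: with the saddle point and the minima on both sides kept as optimised at B3LYP-D3(BJ)/def2-SVP, the barrier in electronic energy above the minimum at the reactant end of the path in the gas phase comes to 24.7 kcal/mol at B3LYP-D3(BJ)/def2-SVP, 22.2 kcal/mol at B3LYP-D3(BJ)/6-31G(d), 27.6 kcal/mol at M06-2X/6-31G(d), 29.5 kcal/mol at ωB97X-D/def2-SVP and 28.6 kcal/mol at ωB97M-V/def2-TZVP.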